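In `C[C:6](=[CH2:2])[N-:4][N+:1]#[C:5]C1CCC1>>C[C:6]1=[N:4][N:1]=[C:5](C2CCC2)[CH2:2]1` the one bond to be made is C5-C2, and the drawing shows none broken. N4-C6 rises to a double bond, C6-C2 drops to a single bond, and C5-N1, drawn triple in the reactant, is drawn double in the product. The formal charges on N4 and N1 are gone in the product. The product carries a five-membered ring. As drawn, from left to right, this step is a 1,5-electrocyclisation of an N-vinyl nitrile imine.

How high is the saddle point on the way there, and is that height one number or several? A sceptic wants to know what is being counted, and from which zero, ahead of any figure. Unless the sentence names something else, read every energy as electronic energy at ωB97M-V/def2-TZVP on geometries from B3LYP-D3(BJ)/def2-SVP in the gas phase and every barrier as measured from the reactant at its lowest located minimum.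

Start with the bare potential surface, nuclei at rest. On that surface the step meets a 14.3 kcal/mol barrier at ωB97M-V/def2-TZVP//B3LYP-D3(BJ)/def2-SVP in the gas phase, in electronic energy, above the reactant at its lowest located minimum. Does the zero-point energy of the vibrations change the answer? With it, the step meets a 13.5 kcal/mol barrier at ωB97M-V/def2-TZVP//B3LYP-D3(BJ)/def2-SVP in the gas phase, in electronic energy with zero-point energy, above the reactant at its lowest located minimum. Taken as a shift, what does the same correction do? At B3LYP-D3(BJ)/def2-SVP in the gas phase, electronic energy with zero-point energy in place of electronic energy moves the barrier, counted from the reactant at its lowest located minimum, by 0.8 kcal/mol: the two values count as about the same.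

Thermal terms come next, and the question is what enthalpy makes of the saddle point. The calculation assigns the step a 13.0 kcal/mol barrier at ωB97M-V/def2-TZVP//B3LYP-D3(BJ)/def2-SVP in the gas phase, in enthalpy, above the reactant at its lowest located minimum. Seen as a shift, at B3LYP-D3(BJ)/def2-SVP in the gas phase, enthalpy in place of electronic energy lowers the barrier, counted from the reactant at its lowest located minimum, by 1.3 kcal/mol.

The free energy of activation is the Gibbs energy of the saddle point minus that of the reactant, the quantity a rate equation takes. For this step the computed answer is a 14.5 kcal/mol barrier at ωB97M-V/def2-TZVP//B3LYP-D3(BJ)/def2-SVP in the gas phase, in free energy (harmonic, 1 atm), above the reactant at its lowest located minimum. Does the handling of the low modes matter? Handled after Grimme, they give a 14.1 kcal/mol barrier at ωB97M-V/def2-TZVP//B3LYP-D3(BJ)/def2-SVP in the gas phase, in free energy (low modes after Grimme, 1 atm), above the reactant at its lowest located minimum. And the standard state? The harmonic treatment then shows a 14.5 kcal/mol barrier at ωB97M-V/def2-TZVP//B3LYP-D3(BJ)/def2-SVP in the gas phase, in free energy (harmonic, 1 M), above the reactant at its lowest located minimum. The Grimme treatment shows a 14.1 kcal/mol barrier at ωB97M-V/def2-TZVP//B3LYP-D3(BJ)/def2-SVP in the gas phase, in free energy (low modes after Grimme, 1 M), above the reactant at its lowest located minimum.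

Where does the step lead? The step has a reaction energy of -50.2 kcal/mol at ωB97M-V/def2-TZVP//B3LYP-D3(BJ)/def2-SVP in the gas phase, in electronic energy, between the minima at the two ends of the path. The path has a reaction energy of -39.7 kcal/mol at B3LYP-D3(BJ)/def2-SVP in the gas phase, in electronic energy, between the minima at the two ends of the path.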